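`C[S:1]Cc1c(F)c(F)c(F)c(F)c1F.N#C[CH2:2][Br:4]`

Notes for later on this step. Read the two partners off the drawing first. S1 carries a methyl group and a methylene group. That methylene leads to a benzene ring. The ring has six carbons: five bear fluorine and the sixth bears the methylene. In the other partner C2 is also a methylene carbon, with two hydrogens, the cyano group and Br4 on it. As drawn, S1 has two carbon neighbours and no formal charge, and C2 has four neighbours in all.

The reaction as drawn: `C[S:1]Cc1c(F)c(F)c(F)c(F)c1F.N#C[CH2:2][Br:4]>>C[S@+:1](Cc1c(F)c(F)c(F)c(F)c1F)[CH2:2]C#N.[Br-:4]`.

As drawn, from left to right, this step is a bimolecular alkylation of a sulfide by an alkyl halide to a sulfonium salt.

Now compare the two sides. On the right S1 has three carbon neighbours, namely the methyl group, the methylene toward the ring, and C2, and it bears a formal positive charge. The methyl group and the methylene group stay bonded to S1. Br4 stands alone as bromide with a formal negative charge. The right-hand side therefore holds two ions, the sulfonium cation and bromide. Count the charges: neutral on the left, plus and minus on the right, so the two sides balance. C2 swaps Br4 for S1 as a neighbour and still has four neighbours on the right. The cyano group stays on C2. The fluorinated ring looks the same on both sides. S1-C2 forms and C2-Br4 breaks, and no other bond changes as drawn. So two bonds need following along the path, and S1, C2 and Br4 are the atoms to watch.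

The path runs in one stage. For the numbers: barriers are counted from the complex of the two partners; unless something else is named they are given in electronic energy, in a conductor-like polarizable continuum model of acetonitrile, at B3LYP-D3(BJ)/ma-def2-SVP (with p functions on hydrogen); the geometries were optimised in that medium too. By bond order is meant the Wiberg bond order in the IAO basis, by charge the IAO charge.

Look at S1, C2 and Br4 on the climb: at 25% of the stretch of the path in which the bonds change the electronic energy at B3LYP-D3(BJ)/ma-def2-SVP (with p functions on hydrogen) in a conductor-like polarizable continuum model of acetonitrile is 12.5 kcal/mol above the complex of the two partners, with S1-C2 at 2.71 Å (bond order 0.15), C2-Br4 at 2.28 Å (0.72).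

Where does the transition state lie along that stretch? The transition state comes at 52% of the stretch of the path in which the bonds change. And where does it lie when counted by bond order? The two forming and breaking bonds have made 51% of their change in bond order at the transition state, on average: by that measure (under 40% early, over 60% late) it is central; where it lies on the way, in per cent of the stretch, is another measure.

How high does it stand? The computed path has a barrier in electronic energy above the complex of the two partners at B3LYP-D3(BJ)/ma-def2-SVP (with p functions on hydrogen) in a conductor-like polarizable continuum model of acetonitrile that comes to 18.1 kcal/mol. Right beside it stands a barrier in electronic energy above the complex of the two partners at ωB97M-V/def2-TZVP//B3LYP-D3(BJ)/ma-def2-SVP (with p functions on hydrogen) in a conductor-like polarizable continuum model of acetonitrile that comes to 25.9 kcal/mol.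

Back to S1-C2 and C2-Br4: at 96% of the stretch of the path in which the bonds change the electronic energy at B3LYP-D3(BJ)/ma-def2-SVP (with p functions on hydrogen) in a conductor-like polarizable continuum model of acetonitrile is 6.8 kcal/mol above the complex of the two partners, with S1-C2 at 1.95 Å (bond order 0.86), C2-Br4 at 2.98 Å (0.06).

The point at 96% of that stretch is not the path's end: its energy stands 7.7 kcal/mol above the minimum at the product end of the path. Over the whole step the calculation gives a -0.9 kcal/mol reaction energy in electronic energy between the minima at the two ends of the path at B3LYP-D3(BJ)/ma-def2-SVP (with p functions on hydrogen) in a conductor-like polarizable continuum model of acetonitrile.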